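`COC(=O)[C:1]1=[C:8](c2ncco2)[C@H:5]2[CH:11]=[CH:6][C@@H:7]1[CH2:4][CH2:9]2`

C5-C9 and C7-C4 are the two bonds to look at in `COC(=O)[C:1]1=[C:8](c2ncco2)[C@H:5]2[CH:11]=[CH:6][C@@H:7]1[CH2:4][CH2:9]2>>COC(=O)[c:1]1[c:8](-c2ncco2)[cH:5][cH:11][cH:6][cH:7]1.[CH2:4]=[CH2:9]`.

As drawn, from left to right, this step is a retro-Diels-Alder loss of an alkene from a bicyclooctadiene to an arene.

Reactant first. It is a bicycle with C5 and C7 as bridgeheads, each bearing one hydrogen, and three two-carbon bridges running between them. One bridge is the saturated C4-C9 unit, two methylenes, with C9 attached to C5 and C4 attached to C7. The second is the alkene C6-C11, each carbon bearing one hydrogen, with C11 attached to C5 and C6 attached to C7. The third is the alkene C1-C8, and the substituents sit here: C1, attached to C7, bears the methyl ester group, and C8, attached to C5, bears an oxazole ring, joined through the ring carbon between its nitrogen and oxygen.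

Both C5-C9 and C7-C4 break, and no bond forms between atoms that start unbonded. That removes the saturated bridge and leaves the six-membered ring of C1, C8, C5, C11, C6 and C7. C5-C8, C5-C11, C1-C7 and C7-C6, all drawn single in the reactant, gain double-bond character. C8-C1 and C6-C11, drawn double in the reactant, become ring bonds of the arene. C4-C9 rises to a double bond, and those two carbons leave as ethene. New in the other product is the benzene ring, with the ester group on C1 and the oxazole ring on the neighbouring C8, while C5 and C7 are now bonded to ring carbons alone and keep their hydrogens.

Both barriers are electronic energies in the gas phase, counted from the reactant at its lowest located minimum, on geometries from B3LYP-D3(BJ)/def2-SVP. Between B3LYP-D3(BJ)/def2-SVP and B3LYP-D3(BJ)/def2-TZVP this step's barrier moves by -2.4 kcal/mol: from 29.8 kcal/mol to 27.4 kcal/mol. That move has a median of -2.5 kcal/mol in its class (78 steps computed alike) and runs from -2.8 kcal/mol to -2.1 kcal/mol in eight of ten: this step lies inside that span. A next step of this class computed alike: its barrier at B3LYP-D3(BJ)/def2-SVP plus the class's median, give or take 0.4 kcal/mol, is what to expect at B3LYP-D3(BJ)/def2-TZVP: it held in eight of ten or more of these steps. For this step too the sum came within the allowance: 27.3 kcal/mol, 0.1 kcal/mol from its barrier at B3LYP-D3(BJ)/def2-TZVP.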